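`CC(=O)C[S:7]CC(C)=O.C[C:1](=[O:4])[O:3][OH:2]`

Start with what sits around the reacting atoms. The sulfur S7 stands between two methylene groups, and each of these methylene carbons is bonded to a ketone carbonyl carbon that also carries a methyl group. In the other molecule the peroxide chain runs from C1 through O3 to O2, and O2 is the outer oxygen, bonded to O3 and to H2. C1 carries a methyl group and the doubly bonded O4. Drawn as a whole, the reaction is `CC(=O)C[S:7]CC(C)=O.C[C:1](=[O:4])[O:3][OH:2]>>CC(=O)C[S:7](CC(C)=O)=[O:2].C[C:1]([OH:4])=[O:3]`.

As drawn, from left to right, this step is an oxidation of a sulfide or thiophene at sulfur by a peracid. The barrier is computed for the neutral sulfide and the neutral peracid in the gas phase, so it gives no rate, and this step alone does not show how a sulfide compares with its sulfoxide.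

Comparing the two sides of the drawing, S7-O2 forms and H2-O4 forms, while O2-H2 breaks and O2-O3 breaks. So O2 leaves O3 and goes to S7, and H2 leaves O2 and goes to O4. C1 keeps O3 and O4, and the sulfur ends up with a new double bond to O2 as drawn.

One would expect the sulfur lone pair to attack O2 along the O2-O3 axis, with H2 moving over to O4 in the same event. The forecaster reasoned that the ketone carbonyls beside S7 would make the sulfur a poorer nucleophile than in a simple sulfide. That should raise the barrier above the values for electron-rich sulfides. The forecaster expected H2 to stay on O2 at the transition state and to pass to O4 only after the saddle, so the S7-O2 change should come ahead of the O2-H2 change. A strong sulfur-oxygen bond replacing a weak oxygen-oxygen bond should also make the transition state early. With the proton transfer trailing the oxygen transfer, the path should run in two stages.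

Here the level is B3LYP-D3(BJ)/def2-SVP in the gas phase, energies are told in electronic energy and a barrier is measured from the complex of the two partners, save where something else is named. By bond order is meant the Wiberg bond order in the IAO basis, by charge the IAO charge.

Watch the gap between S7 and O2 and the two bonds that O2 carries: once 4% of the stretch of the path in which the bonds change lies behind, the electronic energy at B3LYP-D3(BJ)/def2-SVP in the gas phase has come to 8.3 kcal/mol above the complex of the two partners; S7-O2 measures 2.51 Å (bond order 0.11), H2-O4 measures 1.78 Å (0.09), O2-H2 measures 0.99 Å (0.75), O2-O3 measures 1.50 Å (0.87).

Where does the transition state lie? The transition state is reached at 39% of the stretch of the path in which the bonds change. The blind forecast that the transition state would be early holds: judged by how far the bond changes have come at the transition state, 26% on average (under 40% early, over 60% late), the transition state is early; the per cent of the stretch says where it lies on the way, which is another measure.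

How high is this saddle? The calculation gives a 20.8 kcal/mol barrier above the complex of the two partners, in electronic energy at ωB97M-V/def2-TZVP//B3LYP-D3(BJ)/def2-SVP in the gas phase. Beside it stands a 12.9 kcal/mol barrier above the complex of the two partners, in electronic energy at B3LYP-D3(BJ)/def2-SVP in the gas phase. The blind forecast of 15.0 kcal/mol for the barrier in electronic energy above the complex of the two partners at B3LYP-D3(BJ)/def2-SVP in the gas phase proved 2.1 kcal/mol too high.

Do the bonds change together or one after the other? The blind forecast that S7-O2 would change before O2-H2 along the path holds: along the path O2-H2 lags behind S7-O2. S7-O2 is half changed at 54% of the stretch of the path in which the bonds change, and O2-H2 is half changed at 88% of that stretch. Taking the two bonds to H2 as a pair, along the path H2-O4 and O2-H2 change together. On the peroxide side, along the path O2-H2 lags behind O2-O3. As for the shape of the whole path, the blind forecast that the path would run in two stages does not hold: the path runs in one stage.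

Next look at O2-O3 and the bonds to H2: once 77% of the stretch of the path in which the bonds change lies behind, the electronic energy at B3LYP-D3(BJ)/def2-SVP in the gas phase has come to 4.8 kcal/mol above the complex of the two partners; S7-O2 measures 1.80 Å (bond order 0.83), H2-O4 measures 1.52 Å (0.26), O2-H2 measures 1.09 Å (0.60), O2-O3 measures 2.17 Å (0.15).

The path goes on beyond the point at 77% of that stretch: the energy there is still 47.7 kcal/mol above the minimum at the product end of the path. The reaction as a whole comes to a -42.9 kcal/mol reaction energy between the minima at the two ends of the path, in electronic energy at B3LYP-D3(BJ)/def2-SVP in the gas phase. A basis as small as def2-SVP describes oxidised sulfur poorly. For steps of this kind the more reliable ωB97M-V/def2-TZVP puts the reaction energy about 10 kcal/mol lower than B3LYP-D3(BJ)/def2-SVP does, which would make it about -53 kcal/mol for this step.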